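`C[C:2]1=[CH:9][C:4](=[O:1])[C:6](C)(O)[NH:5]1>>C[C:2]1([CH:9]=[C:4]=[O:1])[NH:5][C:6]1(C)O` As drawn, a five-membered ring holding a nitrogen, a ring ketone, a carbon-carbon double bond and a carbinol carbon with methyl and hydroxyl groups contracts to a three-membered ring with a ketene side chain. C6-C2 forms and C6-C4 breaks. Which has come furthest at the transition state: the bond between the carbinol carbon and the carbonyl carbon, or the bond between the carbinol carbon and the methyl-bearing alkene carbon?

Bond by bond, the Wiberg order (IAO basis, at B3LYP-D3(BJ)/def2-SVP) at the reactant end of the path, then at the transition state, then at the product end: C6-C2 0.00, 0.47, 0.93; C6-C4 0.89, 0.20, 0.00; C4-C9 1.16, 1.56, 1.72; C4-O1 1.74, 1.96, 2.04; C2-C9 1.53, 1.13, 0.97; N5-C2 1.24, 1.07, 0.94. In the calculation, among the bonds that form or break the one furthest along at the transition state is C6-C4, which breaks, at 78% of its change in bond order; the one least far along is C6-C2, which forms, at 50%. C6 is the carbinol carbon, next to the ring nitrogen; C4 is the carbonyl carbon, which becomes the central carbon of the ketene group; C2 is the methyl-bearing ring carbon on the other side of the nitrogen. Over the bonds that form or break (C6-C2 and C6-C4), and not over those that only change their order, the synchronicity at the transition state comes to 0.78; at 1 all of them would have gone through the same share of their change in bond order.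

Atom by atom, the IAO charge, at B3LYP-D3(BJ)/def2-SVP, in e at the reactant end of the path, the transition state, the product end: C6 0.28, 0.19, 0.30; C4 0.33, 0.40, 0.42; C9 -0.32, -0.34, -0.37; C2 0.19, 0.23, 0.12; N5 -0.31, -0.36, -0.45; O1 -0.45, -0.31, -0.28. On the carbonyl group, the largest shift toward positive charge among the labelled atoms on the way to the transition state is O1's: 0.14 e. O1 is the ketone oxygen of the ring and the terminal oxygen of the ketene group; it is bonded to C4 and sits next to the C6-C4 bond. For the migration of C6 from the carbonyl carbon to the alkene carbon the computed path has a barrier in electronic energy above the minimum at the reactant end of the path at ωB97M-V/def2-TZVP//B3LYP-D3(BJ)/def2-SVP in the gas phase that comes to 89.2 kcal/mol.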